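The two reactants are `C[C:5]#[N+:1][N-:6]c1ccccc1` and `CS[C:8]#[C:9]C`. In the first, C5 carries a methyl group and is drawn with a triple bond to N1, which bears the formal positive charge. N1 is joined to N6, which bears the formal negative charge and a phenyl group. In the second, the triple bond C8-C9 has a methylthio group on C8 and a methyl group on C9. The product `CS[c:8]1[c:5](C)[n:1][n:6](-c2ccccc2)[c:9]1C` shows what must happen: C5-C8 forms and N6-C9 forms, so a five-membered ring closes from C5, N1, N6, C9 and C8.

From the structures the forecaster expected both new bonds to be made in one step. The forecaster reasoned that a charge-separated partner of this kind lies high in energy and should react readily with a triple bond. It reasoned that the methylthio group should polarise the triple bond so that the sulfur-bearing carbon would be the electrophilic end. The forecaster judged C5 to be the nucleophilic end of the other partner, so this orientation was expected to be the electronically matched one. The forecaster thought that bending both partners would still cost something. For the reaction energy the forecaster argued that two pi bonds would be traded for two sigma bonds, that the formal charges would be discharged and that the new ring would be a stabilised one, so a strong release of energy was expected.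

A convention comes before any number: energies are given in electronic energy at ωB97M-V/def2-TZVP//B3LYP-D3(BJ)/def2-SVP in the gas phase, unless something else is named, and a barrier is counted from the separated molecules. For this saddle point the calculation gives a barrier in electronic energy above the separated molecules at ωB97M-V/def2-TZVP//B3LYP-D3(BJ)/def2-SVP in the gas phase that comes to 5.9 kcal/mol. On the height of the climb, the blind forecast of 13.0 kcal/mol for the barrier in electronic energy above the separated molecules at ωB97M-V/def2-TZVP//B3LYP-D3(BJ)/def2-SVP in the gas phase came out 7.1 kcal/mol too high. Across the whole step the computed result is a reaction energy of -108.3 kcal/mol in electronic energy between the separate, relaxed molecules of the two sides at ωB97M-V/def2-TZVP//B3LYP-D3(BJ)/def2-SVP in the gas phase. The blind forecast of -72.0 kcal/mol for the reaction energy in electronic energy between the separate, relaxed molecules of the two sides at ωB97M-V/def2-TZVP//B3LYP-D3(BJ)/def2-SVP in the gas phase came out 36.3 kcal/mol too high.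

From where else can the count begin? For the same saddle point the calculation also has a barrier in electronic energy above the complex of the two partners at ωB97M-V/def2-TZVP//B3LYP-D3(BJ)/def2-SVP in the gas phase that comes to 14.2 kcal/mol. At the level of the geometries, counted from the complex of the two partners the barrier in electronic energy at B3LYP-D3(BJ)/def2-SVP in the gas phase is 10.6 kcal/mol higher than counted from the separated molecules. Keep basis-set superposition in mind: with a double-zeta basis, partners that sit close use each other's basis functions, so the complex and the saddle point both come out a few kcal/mol too low relative to the separated molecules.

Next the level is varied on fixed structures: keeping the structures of the saddle point and of the minima on both sides as B3LYP-D3(BJ)/def2-SVP gave them, the barrier in electronic energy above the separated molecules in the gas phase is 2.4 kcal/mol at B3LYP-D3(BJ)/def2-SVP, 2.4 kcal/mol at PBE0-D3(BJ)/def2-SVP, 5.9 kcal/mol at ωB97X-D/def2-SVP, 8.3 kcal/mol at ωB97X-D/def2-TZVP and 5.9 kcal/mol at ωB97M-V/def2-TZVP. The medium is varied last. For the acetonitrile model, going from the gas phase to the SMD (solvation model based on density) continuum model of acetonitrile at B3LYP-D3(BJ)/def2-SVP, in electronic energy, raises the barrier, counted from the separated molecules, by 2.6 kcal/mol. For toluene, going from the gas phase to the SMD (solvation model based on density) continuum model of toluene at B3LYP-D3(BJ)/def2-SVP, in electronic energy, raises the barrier, counted from the separated molecules, by 1.8 kcal/mol.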